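Let us begin at the board with the bonds that change, read straight off the drawing: `COC[C@@:9]1(C)[O:3][O:1][O:2][CH2:6]1>>[O+:2]([O-:1])=[CH2:6].COC[C:9](C)=[O:3]`. We have a five-membered ring of three oxygens in a row and two carbons; one ring carbon is a methylene, its neighbour carries a methyl group and a methoxymethyl group. C6-C9 breaks and O1-O3 breaks, and the ring comes apart into a carbonyl oxide and a ketone. In the calculation, where the path ends, the product molecules lie side by side in one complex.

Reactant end of the path, transition state, product end: in that order, the labelled atoms' IAO charges, at B3LYP-D3(BJ)/def2-SVP, in e: C6 -0.05, -0.03, 0.03; O2 -0.20, 0.02, 0.07; O1 -0.06, -0.21, -0.43; O3 -0.22, -0.36, -0.41; C9 0.22, 0.27, 0.40. O1 is the middle oxygen of the chain of three, and O3 is the ring oxygen bonded to the substituted carbon; on the way to the transition state O1 and O3 have become more negative by 0.15 e and 0.14 e: the two largest such shifts among the labelled atoms. O2 is the ring oxygen attached to the methylene carbon, the atom drawn with the formal positive charge in the carbonyl oxide, and the largest shift toward positive charge among the labelled atoms on the way to the transition state is O2's: 0.22 e. Of the whole shift in charge on the labelled atoms about half lies before the transition state.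

Bond by bond, the Wiberg order (IAO basis, at B3LYP-D3(BJ)/def2-SVP) at the reactant end of the path, the transition state, the product end: C6-C9 0.94, 0.50, 0.00; O1-O3 0.97, 0.35, 0.00; C6-O2 0.97, 1.20, 1.57; O3-C9 0.93, 1.44, 1.88. We have one oxygen-oxygen bond and one carbon-carbon bond of the ring to part with, on opposite sides of it, and among the bonds that form or break the one furthest along at the transition state is O1-O3, which breaks, at 64% of its change in bond order; the one least far along is C6-C9, which breaks, at 47%. O3 leaves the ring as the oxygen of the ketone group, with one of its two ring bonds kept. Added up over the changing bonds that end at one atom, the Wiberg orders at the reactant end of the path, at the transition state and at the product end come to: O3 (O1-O3 and O3-C9): 1.90, 1.79, 1.88, at the transition state neither lowest nor highest by as much as 0.10. For the opening of this trioxolane ring we obtain a barrier in electronic energy above the reactant at its lowest located minimum at ωB97M-V/def2-TZVP//B3LYP-D3(BJ)/def2-SVP in the gas phase that comes to 27.4 kcal/mol. ωB97M-V/def2-TZVP puts the barriers of this class too high, and here B3LYP-D3(BJ)/def2-SVP happens to be the better guide: in the gas phase it gives this step an electronic barrier of 17.9 kcal/mol above the reactant at its lowest located minimum.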